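Read as drawn, `CCC[C:4](=O)[N:2](C)/[C:3](C)=[N:9]/CC>>CCC[C:4](=O)[N:9](CC)/[C:3](C)=[N:2]/C` has a butanoyl group and a methyl group on N2, a methyl group on C3 and an ethyl group on N9. The step drawn here, read from left to right, is a 1,3-shift of an acyl group between the two nitrogens of an amidine.

In the reactant, N2 has three neighbours: the carbonyl carbon C4, the carbon of its methyl group, and C3. C3 is the central carbon of the amidine. It holds its own methyl group, a single bond to N2 and a double bond to N9. N9 has two neighbours, C3 and the methylene end of its ethyl group. C4 bears the carbonyl oxygen and a straight propyl chain, and both remain on it through the step. Neither nitrogen carries a hydrogen, and no atom in either structure has a formal charge. The two structures are isomers, and the atoms that take part are C4, N2, C3 and N9, with C3 standing between the two nitrogens.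

One bond forms and one breaks, while two others change order. The new bond is C4-N9. The C4-N2 bond breaks. N2-C3 rises to a double bond, and C3-N9 drops to a single bond. In the product, N9 bears the butanoyl group, its ethyl group and C3, while N2 bears its methyl group and is doubly bonded to C3.

Geometries from B3LYP-D3(BJ)/def2-SVP; on them electronic energies in the gas phase, barriers from the reactant at its lowest located minimum. This step's barrier is 33.7 kcal/mol at M06-2X/def2-TZVP and 31.7 kcal/mol at ωB97M-V/def2-TZVP: it moves by -2.0 kcal/mol. Among the 49 steps of its class computed alike the median move is -1.7 kcal/mol; between -2.0 kcal/mol and -1.3 kcal/mol lie eight of ten: this step lies at the lower edge of that span. The barrier at M06-2X/def2-TZVP with the class's median added came within 0.4 kcal/mol of the barrier at ωB97M-V/def2-TZVP in eight of ten or more of these steps: allow for as much on a next step of the class. For this step too the sum came within the allowance: 32.0 kcal/mol, 0.3 kcal/mol from its barrier at ωB97M-V/def2-TZVP; taken as it is, the barrier at M06-2X/def2-TZVP misses that at ωB97M-V/def2-TZVP by 2.0 kcal/mol; this step is one of the 49 steps counted.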